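At the reactant end of the path, before any bond has started to change, there are two molecules, and the reaction as drawn makes them into one: `[CH:1]#[N+:2][CH2-:8].Fc1ccccc1[C:5]#[CH:4]>>Fc1ccccc1[C:5]1=[CH:4][CH:1]=[N:2][CH2:8]1`. As drawn, from left to right, this step is a 1,3-dipolar cycloaddition of a nitrile ylide to an alkyne.

What is the ylide, atom by atom? `[CH:1]#[N+:2][CH2-:8]` is a chain of three heavy atoms. C1 carries one hydrogen and is joined to N2 by a triple bond. N2 carries no hydrogen, bears a formal positive charge and is joined to C8 by a single bond. C8 is a methylene end with a formal negative charge. Both carbon ends of this chain bear hydrogen alone.

What does the alkyne bring to the reacting atoms? `Fc1ccccc1[C:5]#[CH:4]` has a terminal triple bond, C4-C5. C4 carries one hydrogen. C5 carries no hydrogen and is bonded to a benzene ring. The ring carbon next to the point of attachment bears a fluorine atom, which places the fluorine ortho to the alkyne.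

Which bonds form, and between which atoms? Two bonds form: C1-C4 and C8-C5. The first links the hydrogen-bearing end of the ylide's triple bond to the hydrogen-bearing alkyne carbon. The second links the methylene end to the alkyne carbon that bears the aryl ring. No bond breaks as drawn, and no atom leaves.

What becomes of the bonds already there? C4-C5 drops to a double bond. The triple bond between carbon and nitrogen in the ylide is drawn as a double bond in the product. N2-C8 is drawn as a single bond on both sides, and the formal charges on N2 and C8 are absent from the product.

What stands at the product end? `Fc1ccccc1[C:5]1=[CH:4][CH:1]=[N:2][CH2:8]1` is a five-membered ring, running C5, C4, C1, N2, C8 and closing through the new bond C8-C5. C5 still bears the fluorinated aryl ring, C4 and C1 carry one hydrogen each, C8 carries two, and N2 carries none.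

Where between these two ends does the saddle point lie?

Energies are electronic, at B3LYP-D3(BJ)/def2-SVP in the gas phase, counted from the complex of the two partners; how far a bond has come means the share made of its change in Wiberg bond order between the path's two ends. The step has a barrier of 10.3 kcal/mol and a reaction energy of -88.9 kcal/mol. The saddle point has C1-C4 at 2.33 Å (bond order 0.26) and C8-C5 at 2.59 Å (bond order 0.17).

There the two forming bonds have come 20% of their way on the mean; in its class, 207 steps computed alike, the median is 19% and eight of ten lie between 16% and 20%: this step lies at the upper edge of that span, within a point of its end. Cut in two at their median reaction energy, -86.8 kcal/mol, these steps stand so: the more downhill half has its saddle points at a median of 18%, the other half at 19%: within a point of each other: in this class the two halves do not part; this step is of the more downhill half. Beside two other classes computed alike, from the most downhill on, each with its median reaction energy and the median of how far the bonds have come at its saddle points: this step's class, 207 steps: -86.8 kcal/mol, 19%; a 1,3-dipolar cycloaddition of a nitrile sulfide to a carbonyl group, 66 steps: -23.5 kcal/mol, 32%; a five-centre loss of nitrous acid from a nitroalkane, 46 steps: +17.8 kcal/mol, 61%. Within 3 points of the median of this step's class: there lie eight of ten or more of its steps, and so much a next step of the class has to allow for. At the more reliable ωB97M-V/def2-TZVP the median reaction energy for the 1,3-dipolar cycloaddition of a nitrile sulfide to a carbonyl group would be about -36 kcal/mol in place of -23.5 kcal/mol.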